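`CC(C)[CH:9]=[C:5]=O.CC(C)[CH:1]=[C:4]=O`

Bonds to settle: C9-C4 forms, C5-C1 forms, C9-C5 drops to a single bond and C1-C4 drops to a single bond, all in the same step. Nothing leaves, and no atom is lost from either molecule.

The reactants are two molecules of one compound, isopropylketene, `CC(C)C=C=O`, and only the labels tell them apart. One is `CC(C)[CH:9]=[C:5]=O`, the other `CC(C)[CH:1]=[C:4]=O`. In the one, C9 is the substituted end of the ketene: it carries a hydrogen and the isopropyl group, and it is double-bonded to C5. C5 is the central ketene carbon, with no hydrogen, double-bonded to C9 on one side and to its oxygen on the other. In the other molecule, C1 and C4 have the same roles: C1 carries a hydrogen and the isopropyl group, and C4 is the central carbon with its oxygen.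

Each new bond joins the substituted end of one molecule to the central carbon of the other. The two substituted carbons stay unbonded to each other, and so do the two central carbons.

The product is `CC(C)[C@@H:9]1[C:5](=O)[C@@H:1](C(C)C)[C:4]1=O`. Its ring is a carbocycle of four atoms.

Round the ring the atoms run C9, C5, C1, C4, then back to C9. C5 and C4 each keep their oxygen as a ketone carbonyl, and they stand across the ring from each other. C9 and C1 also stand across the ring from each other, and each still carries its hydrogen and its isopropyl group. Both of these ring carbons are stereocentres in the product as drawn. Nothing changes inside either isopropyl group.

A card of this reaction's class is counted over 40 reactions that we have computed ourselves, each with a path that joins its two ends; each is, as drawn, a [2+2] cycloaddition of two ketenes to a cyclobutane-1,3-dione; all of them pair two ketenes with at most one group each. The level is ωB97M-V/def2-TZVP//B3LYP-D3(BJ)/def2-SVP in the gas phase, the energies are electronic, and a barrier counts from the separated molecules. On the card the middle eight tenths of the barriers run from 8.6 kcal/mol to 20.6 kcal/mol, around a median of 16.1 kcal/mol. As an estimate for a member left out, the median of the others has a mean absolute error of 4.3 kcal/mol; for 25% of the members it lies within two kcal/mol. Made without this reaction, the estimate is 15.8 kcal/mol. Computed for this reaction itself, the barrier is 16.7 kcal/mol. This barrier lies inside the span in which eight of ten of the card's barriers lie. The estimate is 0.9 kcal/mol too low; this miss is smaller than the card's mean error, 4.3 kcal/mol. At the saddle point, for C9-C4 the card's middle eight tenths run from 1.70 Å to 1.91 Å, the card's estimate is 1.76 Å, the calculated length 1.70 Å; for C5-C1 the card's middle eight tenths run from 2.57 Å to 2.84 Å, the card's estimate is 2.71 Å, the calculated length 2.70 Å. The saddle point is central, judged by how far the bond changes have come.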